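Two bonds have to be made and one broken in `N#C[C:7]#[C:2][CH2:5][B:9]1OCCO1.COC[CH:8]=[O:1]>>COC[C@H:8]([C:7](C#N)=[C:2]=[CH2:5])[O:1][B:9]1OCCO1`: C7-C8 and B9-O1 form, and C5-B9 breaks. Take nothing on trust, and check each atom against the drawing. In `N#C[C:7]#[C:2][CH2:5][B:9]1OCCO1`, boron B9 belongs to a five-membered ring with two oxygens and is bonded to the methylene carbon C5. C5 is joined to C2, C2 is triple bonded to C7, and C7 carries the cyano group. In `COC[CH:8]=[O:1]`, the carbonyl carbon C8 is double bonded to O1 and carries the methoxymethyl group. In `[CH2:5]=[C:2]=[C:7](C#N)[C@@H:8](COC)[O:1][B:9]1OCCO1`, C7 is bonded to C8, O1 is bonded to B9, and C2 is double bonded to both C5 and C7. O1-C8 drops to a single bond, and C2-C5 rises to a double bond.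

As drawn, from left to right, this step is a propargylboration of an aldehyde, in which the far end of the triple bond takes the carbonyl carbon over a ring of six.

What stays open is where the transition state lies, and whether the three bonds change together or one after the other. Two conventions hold for everything that comes next. Unless something else is named, barriers are counted from the complex of the two partners and given in electronic energy, in the gas phase, at B3LYP-D3(BJ)/def2-SVP. Bond orders are Wiberg bond orders in the IAO basis.

How much bond order do B9-O1 and C7-C8 really carry at the middle of the stretch? At 50% of the stretch of the path in which the bonds change, the electronic energy at B3LYP-D3(BJ)/def2-SVP in the gas phase is 9.6 kcal/mol above the complex of the two partners, with C7-C8 at 2.60 Å (bond order 0.09), B9-O1 at 1.60 Å (0.61), C5-B9 at 1.69 Å (0.74).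

Where, then, does the transition state lie? The transition state lies at 66% of the stretch of the path in which the bonds change. Is that place early or late? Early or late is judged here by the bond orders: on average the three forming and breaking bonds have come 45% of their way at the transition state (early under 40%, late over 60%), which makes it central; the place on the way, in per cent of the stretch, is a second measure. And how high does the transition state stand? The climb comes out as a 12.2 kcal/mol barrier at B3LYP-D3(BJ)/def2-SVP in the gas phase, in electronic energy, above the complex of the two partners. Beside it stands a 14.8 kcal/mol barrier at ωB97M-V/def2-TZVP//B3LYP-D3(BJ)/def2-SVP in the gas phase, in electronic energy, above the complex of the two partners.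

Which of the two new bonds, C7-C8 or B9-O1, has come further at that saddle point? At the transition state, C7-C8 is less advanced than B9-O1. And how does B9-O1 compare with the breaking bond, C5-B9? At the transition state, B9-O1 is further along than C5-B9.

A sceptic wants the whole path checked too, and the path runs in one stage. Within it, do the three bonds change together or one after the other? Along the path B9-O1 changes before C7-C8, and along the path C5-B9 lags behind B9-O1. What of the remaining pair? Along the path C5-B9 and C7-C8 change together. At what place does each bond reach the middle of its change? B9-O1 is half changed at 47% of the stretch of the path in which the bonds change, C5-B9 is half changed at 72% of that stretch, and C7-C8 is half changed at 75% of that stretch.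

What remains of C5-B9 at the close of the stretch, and how firm are C7-C8 and B9-O1 by then? At 99% of the stretch of the path in which the bonds change, the electronic energy at B3LYP-D3(BJ)/def2-SVP in the gas phase is 16.7 kcal/mol below the complex of the two partners, with C7-C8 at 1.59 Å (bond order 0.89), B9-O1 at 1.37 Å (1.08), C5-B9 at 2.42 Å (0.08). At 99% of that stretch the path is not yet at its end: the energy there lies 15.1 kcal/mol above the minimum at the product end of the path. The calculation gives a -31.8 kcal/mol reaction energy at B3LYP-D3(BJ)/def2-SVP in the gas phase, in electronic energy, between the minima at the two ends of the path.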